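How hard is the step `N#CCC[CH2:8][C:5](=O)[CH:9]=[N+:6]=[N-:7]>>N#CCC[CH2:8][CH:9]=[C:5]=O.[N:6]#[N:7]`, and what does its transition state look like?

Let us begin with what a forecaster had in front of it: the structures, the bonds that change and the question asked. It had no number from the calculation, so it had no energy, no length and no bond order to lean on. Now read the drawing with it. C5 is the carbonyl carbon. It is joined to C8, the end of a chain that carries a cyano group, and to C9, and C9 carries the two nitrogens N6 and N7. On the right of the arrow stand dinitrogen and a chain in which C8 is bonded to C9 and C9 is doubly bonded to C5. So C8-C9 forms, C8-C5 breaks and C9-N6 breaks, while C5-C9 rises to a double bond and N6-N7 to a triple bond.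

The step drawn here, read from left to right, is a Wolff rearrangement.

The forecaster reasoned that dinitrogen is an excellent leaving group and that its departure should drive the step. It thought that the neighbouring carbonyl should stabilize the diazo carbon by delocalization, so the carbon-nitrogen bond should not be cleaved trivially. The forecaster judged that a primary alkyl carbon should migrate somewhat less readily than a hydrogen or an aryl group. It reasoned that the distant cyano group should have little electronic effect. The forecaster inferred a figure for the barrier from these points. The forecaster expected C9-N6 to be clearly lengthened at the transition state and not yet severed. It expected C8-C9 to be only partly formed and C8-C5 to be only modestly stretched. The forecaster concluded that such a structure would balance reactant-like and product-like features, which would make the transition state central.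

Now to the calculation, which locates a saddle point with a single imaginary frequency of 248i cm-1. Take the bond to nitrogen, with a C9-N6 distance of 1.31 Å at the reactant end of the path. The saddle point has a C9-N6 distance of 2.26 Å at the transition state. The forecast of 1.90 Å for C9-N6 is 0.36 Å shorter than the calculated value.

The new bond comes out with a C8-C9 distance of 1.51 Å at the product end of the path, and the saddle point has a C8-C9 distance of 2.20 Å at the transition state. For this forming bond, the forecast of 2.10 Å for C8-C9 is 0.10 Å shorter than the calculated value and counts as a hit. The third bond shows a C8-C5 distance of 1.53 Å at the reactant end of the path and a C8-C5 distance of 1.60 Å at the transition state.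

In the motion across the saddle, C9-N6 makes up 72% of the stretching of the three forming and breaking bonds in the imaginary mode, and C8-C9 makes up 23% of the stretching of the three forming and breaking bonds in the imaginary mode. C8-C5 makes up 4% of the stretching of the three forming and breaking bonds in the imaginary mode.

For the state of each bond, charges are IAO charges and bond orders are Wiberg bond orders in the IAO basis, at B3LYP-D3(BJ)/def2-SVP. The saddle point has C9-N6 with a bond order of 0.18 at the transition state, C8-C9 with a bond order of 0.19 and C8-C5 with a bond order of 0.80. Beside these stand C5-C9 with a bond order of 1.38 and N6-N7 with a bond order of 2.97. The atoms of the bond to nitrogen carry charges as well. The reactant has 0.26 e on N6 at the reactant end of the path and -0.30 e on C9. The saddle point has 0.04 e on N6 at the transition state and -0.21 e on C9.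

Counted as progress, C9-N6 stands at 87% of its change in bond order, while C8-C9 stands at 19% of its change in bond order. C8-C5 stands at 18% of its change in bond order. The three forming and breaking bonds have made 41% of their change in bond order on average. Along the path the bonds change in one stage, and along the path C8-C9 lags behind C9-N6. The blind forecast that the transition state would be central holds: the transition state is central.

That leaves the energy of the step. The level is ωB97X-D/def2-TZVP//B3LYP-D3(BJ)/def2-SVP in the gas phase and the energies are given in electronic energy, unless something else is named; a barrier is counted from the minimum at the reactant end of the path. For the overall step the calculation arrives at a reaction energy in electronic energy between the minima at the two ends of the path at ωB97X-D/def2-TZVP//B3LYP-D3(BJ)/def2-SVP in the gas phase that comes to -30.2 kcal/mol. The saddle point itself comes with a barrier in electronic energy above the minimum at the reactant end of the path at ωB97X-D/def2-TZVP//B3LYP-D3(BJ)/def2-SVP in the gas phase that comes to 39.7 kcal/mol. The blind forecast of 27.0 kcal/mol for the barrier in electronic energy above the minimum at the reactant end of the path at ωB97X-D/def2-TZVP//B3LYP-D3(BJ)/def2-SVP in the gas phase lies 12.7 kcal/mol under the calculated value.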